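`C[C:5]1(C)[S:2][CH:8]=[CH:9][CH:4]=[C:6]1c1ncco1`

What exactly changes in the bonds between the two sides of this step?

Two methyl groups sit on C5, and an oxazole ring, joined through the carbon between its nitrogen and oxygen, sits on the neighbouring C6, as the drawn reaction has them: `C[C:5]1(C)[S:2][CH:8]=[CH:9][CH:4]=[C:6]1c1ncco1>>C[C:5](C)=[C:6](c1ncco1)/[CH:4]=[CH:9]\[CH:8]=[S:2]`. The step drawn here, read from left to right, is a six-electron ring opening of a 2H-thiopyran, in which the bond from sulfur to the saturated ring carbon breaks, to an open-chain thiocarbonyl compound with a cis middle double bond.

Take the left side. It is one molecule, a six-membered ring of one sulfur atom and five carbon atoms, with the oxazole as a second ring attached to it. The right side is again one molecule, an open chain with sulfur at one end and C5 at the other, and the oxazole is now a branch on that chain. Neither side carries a formal charge.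

One bond is gone outright: S2-C5 breaks. No two atoms that were apart on the left are bonded on the right, and the new features of the product are double bonds between atoms that were already joined. S2-C8 rises to a double bond, the thiocarbonyl group of the product. C5-C6 rises to a double bond, and the two methyl groups now stand on a doubly bonded carbon at the chain end. C4-C9 rises to a double bond, the cis middle one. C6-C4 drops to a single bond, and C9-C8 drops to a single bond.

The two reaction energies told here are taken between the reactant and the product, each at its lowest located minimum, as the product side's energy less the reactant side's; the level is B3LYP-D3(BJ)/def2-SVP in the gas phase, for geometries and harmonic frequencies too; in this class one molecule becomes another; each species counts as an ideal gas at 1 atm, 298.15 K. A correction of -3.1 kcal/mol leads from this step's reaction energy of 18.3 kcal/mol in electronic energy to 15.2 kcal/mol in free energy. This correction is made of -0.4 kcal/mol in zero-point energy and thermal enthalpy and -2.7 kcal/mol in the entropy term. For the 14,077 computed steps of whatever class in which one molecule becomes another, the largest with 26 non-hydrogen atoms, the middle one of the corrections is 0.0 kcal/mol; four in five stay between -1.7 kcal/mol and +2.8 kcal/mol; for any such step of a class not counted here the electronic reaction energy stands as the estimate; margin 2.8 kcal/mol. The 290 steps counted for this class have their median correction at -2.8 kcal/mol, and four in five of the corrections lie between -3.5 kcal/mol and -2.0 kcal/mol; the step told here stands inside that range. For a further step of the class: take 2.8 kcal/mol off its electronic reaction energy to obtain the one in free energy; margin 0.8 kcal/mol (how far that range reaches from its median); what the margin covers is the correction's spread, not the error of a reaction energy. Worked on this step, the rule by the count of molecules keeps 18.3 kcal/mol; computed: 15.2 kcal/mol; 3.1 kcal/mol apart, outside the count's margin of 2.8 kcal/mol. With the class known, 18.3 kcal/mol less 2.8 kcal/mol comes to 15.5 kcal/mol, which leaves 0.3 kcal/mol to the computed 15.2 kcal/mol, inside the class's margin of 0.8 kcal/mol; here the class's rule comes nearer.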